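Notes on dinitrogen loss from two ring compounds. Both reactants, `[CH:3]1=[CH:5][C@@H:1](c2ccoc2)[N:8]=[N:9][CH2:4]1` and `O=C([C@H:1]1[CH:5]=[CH:3][CH2:4][N:9]=[N:8]1)C(F)(F)F`, are six-membered rings with two adjacent nitrogens joined by a double bond. Going round the ring the atoms are C1, C5, C3, C4, N9 and N8, with C5-C3 and N9-N8 drawn as double bonds. C1 carries the varied group, 3-furyl in one member and trifluoroacetyl in the other. C4 is a bare methylene in both. The whole step, for the 3-furyl member, is `c1cc([C@@H:1]2[CH:5]=[CH:3][CH2:4][N:9]=[N:8]2)co1>>c1cc(/[CH:1]=[CH:5]\[CH:3]=[CH2:4])co1.[N:8]#[N:9]`. C1-N8 and C4-N9 break, C1-C5 and C3-C4 rise to double bonds, N9-N8 rises to a triple bond, and C5-C3 drops to a single bond. The group therefore sits directly on an atom that loses a bond to nitrogen.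

What should such a group do from that position? The forecaster reasoned that the group would act through its support of C1 as that carbon gave up a sigma bond and gained pi character. The 3-furyl ring should delocalise such character from the less giving position of a furan. The trifluoroacetyl carbonyl should accept density directly from the emerging pi system. The forecaster argued that this group would weaken C1-N8 already in the reactant. The forecaster judged that the trifluoroacetyl member would have the lower barrier and committed to a figure for the gap.

Energies are given in electronic energy at ωB97M-V/def2-TZVP//B3LYP-D3(BJ)/def2-SVP in the gas phase, unless something else is named, and a barrier is counted from the reactant at its lowest located minimum. The blind forecast that the trifluoroacetyl member would have the lower barrier holds: the barrier in electronic energy above the reactant at its lowest located minimum at ωB97M-V/def2-TZVP//B3LYP-D3(BJ)/def2-SVP in the gas phase for the trifluoroacetyl member, 10.4 kcal/mol, is lower than that for the 3-furyl member, 12.9 kcal/mol. On the size of the gap, the blind forecast of 2.0 kcal/mol for the gap by which the trifluoroacetyl member would lie below the other, both barriers taken in electronic energy above the reactant at its lowest located minimum at ωB97M-V/def2-TZVP//B3LYP-D3(BJ)/def2-SVP in the gas phase, came out 0.5 kcal/mol too small, which counts as a hit. Going from the 3-furyl member to the trifluoroacetyl member, the barrier in electronic energy above the reactant at its lowest located minimum at ωB97M-V/def2-TZVP//B3LYP-D3(BJ)/def2-SVP in the gas phase of the trifluoroacetyl member lies 2.5 kcal/mol below that of the 3-furyl member.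

Now the two saddle points. The group stands on C1. The bond to ask about next is C1-N8. C1-N8 at the transition state of the 3-furyl member, 1.94 Å, is shorter than that bond at the transition state of the trifluoroacetyl member, 2.01 Å. By bond order is meant the Wiberg bond order in the IAO basis, at B3LYP-D3(BJ)/def2-SVP. In those terms, the share of its change in bond order that C1-N8 has made at the transition state of the 3-furyl member, 43%, and that at the transition state of the trifluoroacetyl member, 48%, are about the same.

Then C4-N9, the bond at the methylene end of the ring. C4-N9 at the transition state of the 3-furyl member, 1.72 Å, is longer than that bond at the transition state of the trifluoroacetyl member, 1.58 Å. Its bond order adds this: the share of its change in bond order that C4-N9 has made at the transition state of the trifluoroacetyl member, 16%, is smaller than that at the transition state of the 3-furyl member, 30%. Reading the two bonds against each other, at the transition state of the trifluoroacetyl member, C1-N8 is further along than C4-N9. On the position along the path, the transition state is early in both members.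

The step ends with the open diene and dinitrogen apart, and the reaction energy in electronic energy between the separate, relaxed molecules of the two sides at ωB97M-V/def2-TZVP//B3LYP-D3(BJ)/def2-SVP in the gas phase for the trifluoroacetyl member, -41.5 kcal/mol, is lower than that for the 3-furyl member, -39.5 kcal/mol. For comparison, the barrier in electronic energy above the reactant at its lowest located minimum at B3LYP-D3(BJ)/def2-SVP in the gas phase for the 3-furyl member, 8.5 kcal/mol, is higher than that for the trifluoroacetyl member, 5.2 kcal/mol.

Does the C4-N9 distance at the transition state go along with the barrier here?

In this pair the lower barrier in electronic energy above the reactant at its lowest located minimum at ωB97M-V/def2-TZVP//B3LYP-D3(BJ)/def2-SVP in the gas phase goes with the shorter C4-N9 distance at the transition state.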